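The aryl ring with its chloro group, the amine nitrogen that links it to the cyclohexenone ring, and the methyl and methyl ester groups on that ring stay the same on both sides of the step: `[Ni:1]([CH2:6][CH2:3]c1cc(cc(NC2C[C@@H](C)[C@@H](C(C=2)=O)C(=O)OC)c1)Cl)([Br:5])<-[C:2]1N(C)C(=C(C)N1C)C>>[NiH:1]<-1([Br:5])(<-[C:2]2N(C(=C(C)N2C)C)C)<-[CH2:6]=[CH:3]1c1cc(cc(c1)NC1=CC(=O)[C@H]([C@H](C)C1)C(=O)OC)Cl`. In kind, the step is a beta-hydride elimination at nickel. The amine nitrogen sits on an alkene carbon of the enone, and the ketone carbon is attached to the ring carbon that carries the ester, with the methyl-bearing carbon next to it. At the start Ni1 carries a tetramethyl imidazolylidene carbene and bromide. C2 lies between the nitrogens of the five-membered carbene ring. The remaining carbon on the metal is C6, a methylene carbon, and C6-C3 links it to the benzylic carbon, which carries the aryl ring and H3. The origin of both geometries and energies is OrbMol v2, which is a neural network potential. The end of the step is a nickel hydride with a styrene on the metal, the aryl ring now sitting on an alkene carbon. In the drawing Ni1-H3 forms while C3-H3 breaks; C3 joins Ni1 as part of the bound alkene. This is a single step of the cycle, from a complex treated as formed. The complex was taken as a singlet throughout.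

The drawing leaves several matters open. What holds H3 near the metal before the step begins? At the start H3 and C3 are held by Ni1 in an agostic contact that is not drawn. In the reactant form C3-H3 measures 1.21 Å, and Ni1-C3 is 2.07 Å in the reactant form. How does the contact of H3 with the metal develop from point to point? In the reactant form Ni1-H3 is 1.62 Å, at the saddle point 1.44 Å, in the product form 1.44 Å. No length is given for C3-H3 in the transition structure, where the method is less sure. What happens meanwhile along the carbon chain? Ni1-C6 goes from 1.89 Å in the reactant form to 2.01 Å at the saddle, and C6-C3 moves from 1.48 Å in the reactant form to 1.40 Å in the transition structure and to 1.35 Å in the product form. What do the other ligands on the metal do? In the reactant form Ni1-C2 is 1.96 Å, at the transition state 1.91 Å, in the product form 1.88 Å, and Ni1-Br5 reads 2.36 Å at the saddle, against 2.30 Å in the reactant form and 2.40 Å in the product form. Where do the ligands stand around the metal? At the start C6 stands across Ni1 from C2, at the end the former H3 from Br5; forms with the ligands rearranged were not examined. The angle C2-Ni1-H3 is 91° in the reactant form, 85° in the transition structure and 78° in the product form.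

How much energy does the passage cost, and what does it return? OrbMol v2 imitates ωB97M-V/def2-TZVPD, and a small network taught at that level on similar steps corrected the electronic energies. Zero-point energy is missing from the electronic energies, and a hydrogen moves in this step. Numbers mean gas-phase electronic energy, counted from the first minimum. The step passes over a 2.3 kcal/mol barrier. The barrier belongs to a single starting conformer. The end lies at -0.1 kcal/mol against the start, which counts as level. One barrier of the step, forward or back, is near the method's error.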